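In `CC[S+:1]([CH-:2]c1c(F)c(F)c(F)c(F)c1F)[CH2:8][CH3:4]` and `CC[S+:1]([CH-:2]c1ccncc1)[CH2:8][CH3:4]`, sulfur S1 carries two ethyl groups and a formal positive charge, while the adjacent carbon C2 carries a formal negative charge, one hydrogen and an aryl group. That aryl group is the one change: pentafluorophenyl in the first structure, 4-pyridyl in the second. The reaction as drawn for the pentafluorophenyl member is `CC[S@+:1]([CH2:8][CH3:4])[CH-:2]c1c(F)c(F)c(F)c(F)c1F>>[CH2:4]=[CH2:8].CC[S:1][CH2:2]c1c(F)c(F)c(F)c(F)c1F`. H4 moves from C4 to C2, C8-S1 breaks, and C4-C8 rises to a double bond. One ethyl group stays on sulfur, and the other leaves as `C=C`, with the sulfide `CC[S:1][CH2:2]c1c(F)c(F)c(F)c(F)c1F` or `CC[S:1][CH2:2]c1ccncc1` remaining. In that sulfide C2 is a saturated carbon bearing two hydrogens, sulfur and the ring. The varied group sits directly on C2, an atom that gains a bond.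

The forecaster reasoned that the 4-pyridyl ring would spread the charge of C2 by conjugation onto the ring nitrogen. That conjugation was expected to require a planar C2 and to be largely forfeited as C2 takes up H4. The forecaster reasoned that a barrier counted from such a stabilized reactant would be high. To the forecaster, the pentafluorophenyl group would act mainly through the inductive pull of its five fluorines. That pull was expected to need no planarity and to persist through the transition state. The forecaster concluded that the pentafluorophenyl member would have the lower barrier by a moderate gap.

What follows is electronic energy at ωB97M-V/def2-TZVP on geometries from B3LYP-D3(BJ)/def2-SVP in the gas phase wherever nothing else is named, with each barrier counted from the reactant at its lowest located minimum. The blind forecast that the pentafluorophenyl member would have the lower barrier holds: the barrier in electronic energy above the reactant at its lowest located minimum at ωB97M-V/def2-TZVP//B3LYP-D3(BJ)/def2-SVP in the gas phase for the pentafluorophenyl member, 23.1 kcal/mol, is lower than that for the 4-pyridyl member, 25.1 kcal/mol. Concerning the size of the difference, the blind forecast of 2.5 kcal/mol for the gap by which the pentafluorophenyl member would lie below the other, both barriers taken in electronic energy above the reactant at its lowest located minimum at ωB97M-V/def2-TZVP//B3LYP-D3(BJ)/def2-SVP in the gas phase, came out 0.5 kcal/mol too large, which counts as a hit. Between the two members, the barrier in electronic energy above the reactant at its lowest located minimum at ωB97M-V/def2-TZVP//B3LYP-D3(BJ)/def2-SVP in the gas phase of the 4-pyridyl member lies 2.0 kcal/mol above that of the pentafluorophenyl member.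

The bond orders are of Wiberg's kind, in the IAO basis, at B3LYP-D3(BJ)/def2-SVP. What do the two transition states look like around C2, the atom that carries the varied group? The pentafluorophenyl member shows lengths of 1.59 Å for H4-C2 and 1.26 Å for H4-C4 and 2.43 Å for C8-S1 at the transition state of the pentafluorophenyl member, and the 4-pyridyl member shows lengths of 1.60 Å for H4-C2 and 1.25 Å for H4-C4 and 2.46 Å for C8-S1 at the transition state of the 4-pyridyl member. The two members are about the same in the H4-C2 distance, the H4-C4 distance, the share of its change in bond order that H4-C2 has made, the share of its change in bond order that H4-C4 has made and the share of its change in bond order that C8-S1 has made, all at the transition state. How far has each bond come within its own member? For the hydrogen in transit, H4-C4 and H4-C2 are about equally far along at the transition state of the pentafluorophenyl member, and at the transition state of the 4-pyridyl member, H4-C4 and H4-C2 are about equally far along. At sulfur, at the transition state of the pentafluorophenyl member, H4-C2 is less advanced than C8-S1, and C8-S1 is further along than H4-C4 at the transition state of the pentafluorophenyl member. The 4-pyridyl member has its own pair of findings: at the transition state of the 4-pyridyl member, H4-C2 is less advanced than C8-S1, and C8-S1 is further along than H4-C4 at the transition state of the 4-pyridyl member. Along the path, the transition state is central in both members. Where does the step end? In the calculation, the reaction energy in electronic energy between the separate, relaxed molecules of the two sides at ωB97M-V/def2-TZVP//B3LYP-D3(BJ)/def2-SVP in the gas phase for the 4-pyridyl member, -16.3 kcal/mol, is higher than that for the pentafluorophenyl member, -18.3 kcal/mol. For comparison, the barrier in electronic energy above the reactant at its lowest located minimum at B3LYP-D3(BJ)/def2-SVP in the gas phase for the 4-pyridyl member, 15.3 kcal/mol, is higher than that for the pentafluorophenyl member, 13.8 kcal/mol.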